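Two bonds have to be made in `CCC[C:6](CCC)=[C:8]=O.[CH:1]#[CH:4]>>CCC[C:6]1(CCC)[C:8](=O)[CH:1]=[CH:4]1`: C6-C4 and C8-C1. Of the bonds already present, C6-C8 and C1-C4 are the ones that change, and no bond between the reacting atoms breaks outright.

As drawn, from left to right, this step is a [2+2] cycloaddition of a ketene with an alkyne to a cyclobutenone.

The left side holds two molecules. One is dipropylketene, `CCCC(=C=O)CCC`, a cumulated chain of carbon, carbon and oxygen joined by two adjacent double bonds. The other is ethyne, `[CH:1]#[CH:4]`, whose carbons C1 and C4 are joined by a triple bond. The right side is one molecule, the cyclobutenone `CCCC1(CCC)C=CC1=O`, with a ring of four carbons.

At the reacting atoms, C6 bears the two propyl groups, C8 bears the oxygen, and C1 and C4 bear one hydrogen each. The two ends of ethyne are alike as drawn, so one product results whichever end meets C6. The new bond C6-C4 joins the propyl-bearing carbon to one ethyne carbon, and the new bond C8-C1 joins the carbonyl carbon to the other. C6-C8 drops to a single bond. C1-C4, a triple bond on the left, is a double bond on the right, and C8-C1 places the carbonyl carbon directly on it. C6 has four carbon neighbours in the product and carries no hydrogen.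

The level is B3LYP-D3(BJ)/def2-SVP in the gas phase, for geometries and harmonic frequencies too; the class is one in which two molecules become one; both reaction energies are taken between the separate, relaxed molecules of the two sides, the reactant side's energy being taken off the product side's. The correction of this step is +4.3 kcal/mol: its reaction energy is -44.7 kcal/mol in electronic energy and -40.4 kcal/mol with zero-point energy. Zero-point energy is what vibrations hold even at absolute zero; one molecule made from two has more vibrations than the two had together. Whatever the class, over 22,029 computed steps in which two molecules become one, the largest with 28 non-hydrogen atoms, the median correction is +4.5 kcal/mol, four in five from +3.4 kcal/mol to +5.6 kcal/mol; for a step whose class is not counted, that gives: electronic reaction energy plus 4.5 kcal/mol, margin 1.1 kcal/mol. That margin comes from the classes counted, most of them cycloadditions, and holds less often outside them. For the 76 steps counted in this class alone the correction has a median of +4.0 kcal/mol and spans +3.5 kcal/mol to +5.2 kcal/mol in four cases of five; this step's own correction lies inside that range. To estimate the reaction energy with zero-point energy of a further step of this class, add 4.0 kcal/mol to its electronic reaction energy and allow 1.2 kcal/mol (how far that range reaches from its median); the two margins come from how far the corrections scatter; the error of the level itself is in neither. Here the rule by the count of molecules yields -40.2 kcal/mol and the calculation -40.4 kcal/mol: a gap of 0.2 kcal/mol, inside that rule's margin of 1.1 kcal/mol. Worked with the class's median, -44.7 kcal/mol plus 4.0 kcal/mol comes to -40.7 kcal/mol, 0.3 kcal/mol from the computed -40.4 kcal/mol, inside the class's margin of 1.2 kcal/mol; on this step the rule by the count of molecules is the closer of the two.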